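Student: In `c1csc(/[CH:9]=[CH:1]/[CH:7]=[CH2:8])c1.C/[CH:3]=[CH:2]\C=O>>C[C@H:3]1[C@@H:9](c2cccs2)[CH:1]=[CH:7][CH2:8][C@H:2]1C=O`, where partner A is `[CH2:8]=[CH:7]/[CH:1]=[CH:9]/c1cccs1`, which bears C1, C7, C8 and C9, and partner B is `C/[CH:3]=[CH:2]\C=O`, which bears C2 and C3, which bonds change, what does the transition state look like, and how high is the barrier?

Tutor: Start with the frontier orbitals of the two molecules you have drawn, with the HOMO of partner A at -5.6 eV at B3LYP-D3(BJ)/def2-SVP and the LUMO of partner A at -1.7 eV at B3LYP-D3(BJ)/def2-SVP. Facing them stand the HOMO of partner B at -6.9 eV at B3LYP-D3(BJ)/def2-SVP and the LUMO of partner B at -1.9 eV at B3LYP-D3(BJ)/def2-SVP. Electrons can flow from a filled orbital of one partner into the empty orbital of the other. Which of the two pairings has the wider gap? The gap from the HOMO of partner B to the LUMO of partner A at B3LYP-D3(BJ)/def2-SVP, 5.1 eV, is larger than the gap from the HOMO of partner A to the LUMO of partner B at B3LYP-D3(BJ)/def2-SVP, 3.8 eV.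

As drawn, from left to right, this step is a Diels-Alder reaction.

Now read the drawing. Two bonds have to form. C8, the methylene end of partner A, joins C2, the carbon that carries the formyl group in partner B. C9, the carbon that carries the thiophene ring, joins C3, the carbon that carries the methyl group. C7-C1 rises to a double bond, while C8-C7, C1-C9 and C2-C3 each drop to a single bond.

How long are the two new bonds at the transition state? The saddle point shows C8-C2 at 2.22 Å and C9-C3 at 2.21 Å at the transition state. At the close of the path stand C8-C2 measuring 1.53 Å at the product end of the path and C9-C3 measuring 1.56 Å.

By bond order is meant the Wiberg bond order in the IAO basis, by charge the IAO charge, at B3LYP-D3(BJ)/def2-SVP. How far has each new bond come? C8-C2 stands at 36% of its change in bond order at the transition state, and C9-C3 stands at 39% of its change in bond order. Is one of them in front? At the transition state, C9-C3 and C8-C2 are about equally far along, and along the path C9-C3 and C8-C2 change together. Where does that place the saddle point, and how many stages does the path have? The saddle point is early, and the path runs in one stage. Which partner gives electrons on the way there? Partner A has given up 0.07 e of charge at the transition state, and partner B has taken up 0.07 e of charge at the transition state.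

Now the energy. What follows is electronic energy at ωB97M-V/def2-TZVP on geometries from B3LYP-D3(BJ)/def2-SVP in the gas phase, with each barrier counted from the separated molecules, wherever nothing else is named. How high is the barrier? The calculation gives a barrier that comes to 18.5 kcal/mol above the separated molecules, in electronic energy at ωB97M-V/def2-TZVP//B3LYP-D3(BJ)/def2-SVP in the gas phase. What does bending each partner into shape cost? The electronic distortion energy of partner A at B3LYP-D3(BJ)/def2-SVP in the gas phase, 21.1 kcal/mol, is larger than that of partner B, 11.8 kcal/mol. And where does the step end? It arrives at a reaction energy that comes to -41.7 kcal/mol between the separate, relaxed molecules of the two sides, in electronic energy at ωB97M-V/def2-TZVP//B3LYP-D3(BJ)/def2-SVP in the gas phase.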